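Let us start with the bonds. In `Cl[c:7]1o[cH:2][cH:3][cH:4]1.C1CC1[CH:5]=[O:8]>>Cl[C@@:7]12O[C@@H:2]([CH:3]=[CH:4]1)[C@@H:5](C1CC1)[O:8]2` two new bonds have to be made: C2-C5 forms and C7-O8 forms. You can read the rest off the drawing. C2-C3 drops to a single bond, C4-C7 drops to a single bond, C5-O8 drops to a single bond, and C3-C4 rises to a double bond. The furan `Cl[c:7]1[cH:4][cH:3][cH:2]o1` carries its chlorine on C7, and the aldehyde `[O:8]=[CH:5]C1CC1` carries a cyclopropyl ring on C5. At the transition state the reacting atoms form a ring of six atoms, and its shape is endo.

Now, how high is the barrier? Before you answer, ask yourself two things. Which kind of energy do you mean? And from where do you count? We need a convention, and here it is: energies are given in electronic energy at ωB97M-V/def2-TZVP//B3LYP-D3(BJ)/def2-SVP in the gas phase, unless something else is named, and a barrier is counted from the separated molecules.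

On those terms the calculation gives a 26.9 kcal/mol barrier in electronic energy above the separated molecules at ωB97M-V/def2-TZVP//B3LYP-D3(BJ)/def2-SVP in the gas phase. That is the bare number, and we now walk through the kinds of energy.

What is zero-point energy? It is the vibrational energy that a molecule keeps even in its lowest vibrational state. For this saddle point, going from electronic energy to electronic energy with zero-point energy at B3LYP-D3(BJ)/def2-SVP in the gas phase raises the barrier, counted from the separated molecules, by 1.3 kcal/mol. With that correction you read a 28.1 kcal/mol barrier in electronic energy with zero-point energy above the separated molecules at ωB97M-V/def2-TZVP//B3LYP-D3(BJ)/def2-SVP in the gas phase.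

Next comes the enthalpy, and going from electronic energy to enthalpy at B3LYP-D3(BJ)/def2-SVP in the gas phase moves the barrier, counted from the separated molecules, by 0.4 kcal/mol, which counts as about the same.

What does the free energy do? Here going from electronic energy to free energy (harmonic, 1 atm) at B3LYP-D3(BJ)/def2-SVP in the gas phase raises the barrier, counted from the separated molecules, by 14.6 kcal/mol. The computed result is a 41.5 kcal/mol barrier in free energy (harmonic, 1 atm) above the separated molecules at ωB97M-V/def2-TZVP//B3LYP-D3(BJ)/def2-SVP in the gas phase. Treat the low modes in the other way and you find a 41.8 kcal/mol barrier in free energy (low modes after Grimme, 1 atm) above the separated molecules at ωB97M-V/def2-TZVP//B3LYP-D3(BJ)/def2-SVP in the gas phase. Change the standard state, keeping the harmonic treatment, and the same saddle point shows a 39.6 kcal/mol barrier in free energy (harmonic, 1 M) above the separated molecules at ωB97M-V/def2-TZVP//B3LYP-D3(BJ)/def2-SVP in the gas phase.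

Now turn to the second question. From where else may you count? What does the climb come to then? From the other starting point the saddle point stands as a 29.6 kcal/mol barrier in electronic energy above the complex of the two partners at ωB97M-V/def2-TZVP//B3LYP-D3(BJ)/def2-SVP in the gas phase. The free energy from the same starting point comes out as a 34.6 kcal/mol barrier in free energy (harmonic, 1 M) above the complex of the two partners at ωB97M-V/def2-TZVP//B3LYP-D3(BJ)/def2-SVP in the gas phase.

How far apart do the two zeros lie at the level of the geometry? There, counted from the complex of the two partners the barrier in electronic energy at B3LYP-D3(BJ)/def2-SVP in the gas phase is 3.7 kcal/mol higher than counted from the separated molecules. The depth of the complex is no sharp number here: in a double-zeta basis close partners borrow each other's basis functions, and that lowers both the complex and the transition state by a few kcal/mol against the separated molecules.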